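In `CC[C:7]1=[CH:3][CH:4]=[CH:8][C@@H:6]1[B:1](C)C` the bond B1-C6 has to break, and a new bond from B1 has to form to a neighbouring ring carbon. The drawn molecule has a ring of five carbon atoms, with an ethyl group on one of them and a dimethylboryl group on the next. C7 bears the ethyl group, C6 bears the boron and one hydrogen, and C8 is the other ring neighbour of C6, with one hydrogen of its own. C7-C3 and C4-C8 are drawn as double bonds, and C3-C4 as a single bond between them. Two targets are open to B1, C7 and C8, and each defines a path. The shift onto the substituted carbon is drawn as `CC[C:7]1=[CH:3][CH:4]=[CH:8][C@@H:6]1[B:1](C)C>>CC[C@@:7]1([B:1](C)C)[CH:3]=[CH:4][CH:8]=[CH:6]1`. Here B1-C7 forms and B1-C6 breaks. Around the ring, C6-C8 rises to a double bond and C3-C4 rises to a double bond, while C7-C3 drops to a single bond and C4-C8 drops to a single bond. Its product, `CC[C@@:7]1([B:1](C)C)[CH:3]=[CH:4][CH:8]=[CH:6]1`, has the ethyl group and the boron on one ring carbon, C7, and each of the other four ring carbons bears one hydrogen. The shift away from the group is drawn as `CC[C:7]1=[CH:3][CH:4]=[CH:8][C@@H:6]1[B:1](C)C>>CC[C:7]1=[CH:6][C@@H:8]([B:1](C)C)[CH:4]=[CH:3]1`. Here B1-C8 forms and B1-C6 breaks. C6-C7 rises to a double bond and C4-C3 rises to a double bond, while C8-C4 drops to a single bond and C3-C7 drops to a single bond. In its product, `CC[C:7]1=[CH:6][C@@H:8]([B:1](C)C)[CH:4]=[CH:3]1`, the ethyl group stays on C7 and the boron stands on C8, with C6 between them. Both paths share the reactant, the breaking bond B1-C6 and the changes at C3-C4, C7-C3 and C4-C8. They part at the new bond from B1 and at the ring bond from C6 that rises to a double bond, C6-C8 on one path and C6-C7 on the other. Where does each saddle point stand along its path? How high is each barrier above the shared reactant? What charge does the receiving carbon carry at the saddle point? And how do the two products compare in energy with the reactant? The charges are IAO charges and the bond orders are of Wiberg's kind, in the IAO basis, at B3LYP-D3(BJ)/def2-SVP. On the position of the saddle point along each path, the transition state is central in both paths. Next come the heights. The level is ωB97M-V/def2-TZVP//B3LYP-D3(BJ)/def2-SVP in the gas phase and the energies are given in electronic energy, unless something else is named; a barrier is counted from the reactant at its lowest located minimum. For the two barriers, going from the shift away from the group path to the shift onto the substituted carbon path raises the barrier in electronic energy above the reactant at its lowest located minimum at ωB97M-V/def2-TZVP//B3LYP-D3(BJ)/def2-SVP in the gas phase by 3.5 kcal/mol, from 3.1 kcal/mol to 6.6 kcal/mol. In the comparison of these two barriers, the shift away from the group path is favoured over the shift onto the substituted carbon path, of the paths computed. What distinguishes the two saddle points? Placed side by side, the two paths are about the same in the mean share of their change in bond order that the two forming and breaking bonds have made, the charge on B1, the charge on C6 and the synchronicity, all at the transition state. The paths differ in the carbon that receives B1: C7 with its ethyl group, C8 with its hydrogen. Which charge does that carbon carry at each saddle point? The calculation has -0.04 e on C7 at the transition state of the shift onto the substituted carbon path, and beside it stands -0.20 e on C8 at the transition state of the shift away from the group path. Now the two products. The reaction energy in electronic energy between the separate, relaxed molecules of the two sides at ωB97M-V/def2-TZVP//B3LYP-D3(BJ)/def2-SVP in the gas phase on the shift away from the group path, 0.1 kcal/mol, is lower than that on the shift onto the substituted carbon path, 3.6 kcal/mol. Finally, back to the barriers: the barrier in electronic energy above the reactant at its lowest located minimum at B3LYP-D3(BJ)/def2-SVP in the gas phase on the shift onto the substituted carbon path, 7.5 kcal/mol, is higher than that on the shift away from the group path, 3.6 kcal/mol.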